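In `COC(=O)[C:6]1=[C:7](OC(F)(F)F)[C@H:9]2O[C@@H:3]1[CH:4]=[CH:2]2>>COC(=O)[c:6]1[c:7](OC(F)(F)F)[cH:9]o[cH:3]1.[CH:2]#[CH:4]` the reactant on the left carries two substituents, both on the double bond C7-C6: the methyl ester group on C6 and the trifluoromethoxy group on C7. The step drawn here, read from left to right, is a retro-Diels-Alder loss of an alkyne from a 7-oxanorbornadiene to a furan. The reactant `COC(=O)[C:6]1=[C:7](OC(F)(F)F)[C@@H:9]2[CH:2]=[CH:4][C@H:3]1O2` has a bicyclic skeleton with two bridgehead carbons, C3 and C9, each bearing one hydrogen. Three bridges link them: the ring oxygen, the substituted pair C6 and C7, and the unsubstituted pair C4 and C2, whose carbons each bear one hydrogen and are joined by a double bond. C3 is bonded to C6 and to C4 as well as to the oxygen; C9 is bonded to C7 and to C2 as well as to the same oxygen. The ester-bearing carbon C6 is thus the neighbour of C3, and C7, with the trifluoromethoxy group, is the neighbour of C9. The substituents therefore lie next to the two bridgeheads, one beside each, and neither sits on a bridgehead itself or on C2 or C4. The ester group is attached through its carbonyl carbon, the trifluoromethoxy group through its oxygen.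

Two bonds break in this direction: C9-C2 and C3-C4. These two cuts free the pair C2 and C4 as `[CH:2]#[CH:4]`, in which C4-C2 rises to a triple bond and each carbon keeps its one hydrogen. The remaining ring atoms are C3, C6, C7, C9 and the oxygen, and they make up the furan `COC(=O)[c:6]1[cH:3]o[cH:9][c:7]1OC(F)(F)F`. In it C9-C7 rises to a double bond and C6-C3 rises to a double bond, while C7-C6 drops to a single bond. The oxygen keeps its bonds to C3 and to C9. In the furan the ester group stands on C6 and the trifluoromethoxy group on the neighbouring C7, and C3 and C9, the two carbons bonded to the oxygen, each keep their hydrogen. Every atom of the reactant is found in one of the two products, and one molecule becomes two. How far have C9-C2 and C3-C4 come at the saddle point, and where does that place this step among its like?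

Energies are electronic, at B3LYP-D3(BJ)/def2-SVP in the gas phase, counted from the minimum at the reactant end of the path; how far a bond has come means the share made of its change in Wiberg bond order between the path's two ends. This step's barrier is 38.7 kcal/mol and its reaction energy +13.4 kcal/mol. The saddle point has C9-C2 at 2.23 Å (bond order 0.35) and C3-C4 at 2.10 Å (bond order 0.41). There the two breaking bonds have come 61% of their way on the mean; in its class, 90 steps computed alike, the median is 60% and eight of ten lie between 59% and 62%: this step lies at the upper edge of that span, within a point of its end. Up to a reaction energy of +11.2 kcal/mol, their median, these steps make up the less uphill half, with saddle points at a median of 60%; the other half at 61%: within a point of each other: in this class the two halves do not part; this step is of the more uphill half. Over 87 classes computed alike the classes' saddle points lie at a median of 27% in the most downhill third of the classes, by their median reaction energies (-107.9 kcal/mol to -31.5 kcal/mol), of 39% in the middle third and of 51% in the third at the uphill end (-9.5 kcal/mol to +39.7 kcal/mol); this step's class, at +11.2 kcal/mol, stands in the last third; for related steps textbooks know this direction, the more downhill the earlier the saddle point, as the Hammond postulate. Within 2 points of the median of this step's class: there lie eight of ten or more of its steps, and so much a next step of the class has to allow for.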